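`[Rh+2:3]<-1<-2<-3<-4([O:6]C(=[O:4])C)(<-[c-]5(C)[c]4([c]1([c]3(C)[c]52C)C)C)<-[n:2]1ccccc1-c1ccc2ccc(oc2[cH:5]1)=O`

The organic partner, a pyridyl coumarin, is attached to rhodium through the pyridine nitrogen N2, and its ring carbon C5 carries H5 between the carbon bearing the lactone oxygen and the carbon bearing the pyridyl group: `[Rh+2:3]<-1<-2<-3<-4([O:6]C(=[O:4])C)(<-[c-]5(C)[c]4([c]1([c]3(C)[c]52C)C)C)<-[n:2]1ccccc1-c1ccc2ccc(oc2[cH:5]1)=O>>[Rh+2:3]<-1<-2<-3<-45(<-[n:2]6c(-c7[c:5]5c5oc(ccc5cc7)=O)cccc6)(<-[O:6]=C(C)[OH:4])<-[c]5([c]1([c]2([c-]4(C)[c]35C)C)C)C`. The step is a carbon-hydrogen cleavage at rhodium in which a bound carboxylate takes the hydrogen. In the starting complex Rh3 carries pentamethylcyclopentadienyl and acetate. The acetate is attached through O6, and its carbonyl oxygen O4 stays free of the metal. The origin of energies and coordinates is OrbMol v2, a neural network potential. At the start C5 is within reach of Rh3, a contact that is not drawn. As drawn, Rh3-C5 and H5-O4 form, and C5-H5 breaks. Opening the carboxylate chelate comes before this step and is not in the barrier.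

The forecaster saw the drawing, the type of step and a note on the start, and no number. It reasoned that the contact between C5 and Rh3 marked a pre-organised, side-on start in which the cost of bringing the arene to the metal and of opening the acetate had largely been paid, which pointed to a modest barrier. The neighbouring oxygen and the electron-poor lactone ring were taken to make H5 more acidic and to strengthen the growing metal-aryl bond, while contact with the ring methyl groups was thought to cost only a little. At the transition state it pictured a ring of atoms closing through H5 and O4, with proton transfer well advanced but unfinished, Rh3-C5 almost formed and H5 shared between C5 and O4. For the product it pictured a metallacycle with acetic acid still held through its carbonyl oxygen, where a strong metal-aryl bond and chelation offset the loss of the anionic oxygen donor. A weak contact between the hydroxyl of the acid and the lactone oxygen also seemed possible, and the forecaster settled on a slightly downhill step.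

The calculation follows the same atoms along the path, beginning with the metal and the carbon. Rh3-C5 is 2.58 Å in the first minimum, 2.22 Å at the saddle and 2.04 Å in the second minimum. The forecast of 2.18 Å for Rh3-C5 in the transition state turned out 0.04 Å too short. The hydrogen leaves C5 in the same motion. C5-H5 is 1.10 Å in the first minimum and 1.28 Å at the saddle point. For C5-H5 at the transition state the forecast came to 1.33 Å, 0.05 Å too long. H5-O4 goes from 1.38 Å in the transition structure to 0.98 Å in the second minimum, and at the transition state the angle C5-H5-O4 comes to 165°. The remaining donors on the metal complete the picture. Rh3-N2 is 2.12 Å in the first minimum, 2.12 Å in the transition structure and 2.11 Å in the second minimum, while Rh3-O6 moves from 2.04 Å through 2.10 Å at the transition state to 2.18 Å. The product is a metallacycle containing Rh3, N2 and C5, with acetic acid held through O6 and a new hydroxyl at O4-H5. The angle N2-Rh3-C5 is 76° in the transition state and 78° in the second minimum, and at the saddle point the angle O6-Rh3-C5 comes to 100°.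

OrbMol v2 approximates ωB97M-V/def2-TZVPD, and a small network taught at that level on like steps corrected its electronic energies. The complex is a cation with one charge, treated without a counterion. Energies are gas-phase electronic energy, counted from the first minimum. The step has a barrier that comes to 4.1 kcal/mol. One starting conformer underlies the barrier. For the barrier the guess came to 9.0 kcal/mol, 4.9 kcal/mol too high. The same profile gives 17.7 kcal/mol for the reverse step. The step ends 13.6 kcal/mol below its start. On end minus start the forecaster offered -3.0 kcal/mol, which is 10.6 kcal/mol too high. Electronic energies contain no zero-point energy, while a hydrogen moves in this step.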